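The forecaster could see the drawn structures, the list of bonds that change and the question asked. It could see no energy, no length and no bond order from any calculation.

The reactant is `C[O:2][C:1](C)(C)[CH:4](N)[C:9]#N`. C1 carries two methyl groups and the methoxy oxygen O2. Its neighbour C4 carries one hydrogen, the amino group and the cyano carbon C9. The products are `C[C:1](C)=[CH:4]N` and `C[O:2][C:9]#N`. Setting the two sides next to each other, C1-O2 breaks, C4-C9 breaks, and O2-C9 forms. In the reactant C1 and C4 are joined by a single bond, and in the first product by a double bond. The reacting atoms C1, O2, C9 and C4 make up a ring of four atoms at the transition state.

The forecaster reasoned that a ring of four reacting atoms would give poor orbital overlap and should therefore cost a great deal of energy. It thought that the substituents would help somewhat. In the forecaster's view the tertiary C1 could take up positive charge as its bond to oxygen stretched, and the amino group on C4 would feed the growing double bond. The forecaster argued that separating charge would be costly without a surrounding medium, so it expected only limited relief for the barrier. On geometry, the forecaster expected both breaking bonds to be strongly stretched. It reasoned that C1-O2 should be stretched further than C4-C9, because the tertiary centre and the amino group would support the departure of oxygen. It pictured the cyano group swinging from C4 to O2 and thought that it would keep some hold on C4 through its pi system. The forecaster concluded that two such elongated bonds should mean a late transition state, and it reasoned that the costly products would push the same way.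

Bond orders (Wiberg, IAO basis) and IAO charges are ours, at B3LYP-D3(BJ)/def2-SVP on the geometries of the RGD1 data set. The saddle point and the energies are that set's own: electronic energies at B3LYP-D3/TZVP in the gas phase, each side as the set optimised it, each molecule on its own. The set assigned the saddle point to this reaction with a trained classifier, and it reports no path followed from it at a DFT level.

The bond from the quaternary carbon to oxygen comes up at once. The optimised saddle point has C1-O2 at 2.02 Å at the transition state. For this carbon-oxygen distance, the forecast of 2.20 Å for C1-O2 came out 0.18 Å too long. Next is the bond that ties the cyano group to its old carbon, and the same structure shows C4-C9 at 1.60 Å. The forecast of 1.95 Å for C4-C9 came out 0.35 Å too long. The new bond from oxygen to the cyano carbon completes the ring, with O2-C9 at 1.51 Å.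

The bond orders put these three distances on a common scale. In the calculation, the bond order of C1-O2 at the transition state, 0.35, is smaller than that of C4-C9, 0.79. The new bond stands beside them with an O2-C9 bond order of 0.73 at the transition state, and the bond between the two carbons that end up in the enamine has a C1-C4 bond order of 1.08. As shares of each bond's whole change, C1-O2 has made 63% of its change in bond order, and O2-C9 has made 62% of its change in bond order. For the cyano carbon's old bond, C4-C9 has made 23% of its change in bond order. Over the set, on average the three forming and breaking bonds stand at 49% of their change in bond order. On where the saddle point stands between the two sides, the blind forecast that the transition state would be late does not hold: the transition state is central.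

What remains is the energy. The products come out with a reaction energy that comes to 24.2 kcal/mol. For the back reaction there is a 39.2 kcal/mol reverse barrier above the separate products. The forward direction has a barrier above the reactant that comes to 63.5 kcal/mol. On that height, the blind forecast of 85.0 kcal/mol for the barrier came out 21.5 kcal/mol too high.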